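In the reactant `[H]/N=[C:1](\[O:6]C)[C:8](N)=[C:3](C)C`, C1 carries an imine nitrogen and the methoxy oxygen O6. Its neighbour C8 bears an amino group and is drawn with a double bond to C3, which holds two methyl groups. In the product `C[O:6][C:3](C)(C)[C:8](N)=[C:1]=N`, O6 with its methyl group stands on C3, and C1 is drawn with a double bond on each side.

Which bonds must change? C3-O6 forms and C1-O6 breaks. C8-C3 drops to a single bond, and C1-C8 rises to a double bond. The reacting atoms C1, C8, C3 and O6 form a ring of four atoms at the transition state.

What would one expect from the structures alone? The forecaster reasoned that the amino group and the imine nitrogen could support a fragment from which the oxygen has largely departed. It reasoned that the break at the imidate carbon would therefore run ahead of the new bond to the dimethyl carbon. The forecaster expected both changes to pass through a single saddle with no hidden intermediate. The forecaster judged the conjugated reactant to be the more comfortable side, so the step should be uphill and the transition state should lie late. For the cost, the forecaster thought of a shift of a forbidden type that polar stabilization would ease, and the barrier was guessed accordingly.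

Now the path itself, from the reactant end. Two conventions come before any number: what follows is electronic energy at B3LYP-D3(BJ)/def2-SVP in the gas phase wherever nothing else is named, with each barrier counted from the minimum at the reactant end of the path, and bond orders are Wiberg bond orders in the IAO basis.

Where do the oxygen and its two carbon partners stand on the way up? In the calculation, 25% into the stretch of the path in which the bonds change, the electronic energy at B3LYP-D3(BJ)/def2-SVP in the gas phase stands at 54.0 kcal/mol above the minimum at the reactant end of the path; C3-O6 is 2.17 Å long (bond order 0.10), C1-O6 is 1.53 Å long (0.82).

How high is the top? The climb ends in a barrier of 69.9 kcal/mol in electronic energy above the minimum at the reactant end of the path at B3LYP-D3(BJ)/def2-SVP in the gas phase. A second treatment on the same geometry yields a barrier of 71.1 kcal/mol in electronic energy above the minimum at the reactant end of the path at ωB97M-V/def2-TZVP//B3LYP-D3(BJ)/def2-SVP in the gas phase. Against the height of the saddle, the blind forecast of 38.0 kcal/mol for the barrier in electronic energy above the minimum at the reactant end of the path at B3LYP-D3(BJ)/def2-SVP in the gas phase came out 31.9 kcal/mol too low.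

Where on the path does this top lie? The transition state lies at 51% of the stretch of the path in which the bonds change. On its position, the blind forecast that the transition state would be late does not hold: judged by how far the bond changes have come, the transition state is central.

The next thing to look at is the same pair of carbon-oxygen distances on the product side of the saddle. There, 76% into the stretch of the path in which the bonds change, the electronic energy at B3LYP-D3(BJ)/def2-SVP in the gas phase stands at 55.5 kcal/mol above the minimum at the reactant end of the path; C3-O6 is 1.67 Å long (bond order 0.76), C1-O6 is 2.02 Å long (0.18).

Do the two carbon-oxygen bonds change in a sequence? The computed path says that C1-O6 reaches half of its change at 49% of the stretch of the path in which the bonds change, and that C3-O6 reaches half of its change at 53% of that stretch. As to the sequence, the blind forecast that C1-O6 would change before C3-O6 along the path stays open: the calculation does not settle it.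

One question remains, that of how many stages the path has. The forecast that the path would run in one stage holds: along the path the bonds change in one stage.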